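`FC(F)(F)c1cccc(-c2cn[c:2]([N:8]=[N+:4]=[N-:1])[n:9]c2)c1`

Let me look at what is drawn. A pyrimidine ring carries an azide group on C2. N8 is bonded to C2, N4 stands in the middle of the chain, and N1 ends it. As drawn, N4 has a positive formal charge and N1 a negative one. Right beside C2 in the ring stands the ring nitrogen N9. The ring carbon across from C2 bears a phenyl ring with a trifluoromethyl group.

The drawn reaction is `FC(F)(F)c1cccc(-c2cn[c:2]([N:8]=[N+:4]=[N-:1])[n:9]c2)c1>>FC(F)(F)c1cccc(-c2cn[c:2]3[n:8][n:4][n:1][n:9]3c2)c1`.

As drawn, from left to right, this step is an azide-tetrazole ring closure.

The product as drawn has a five-membered ring fused to the six-membered ring. That new ring holds C2, N8, N4, N1 and N9. The bond that forms is N9-N1. No bond breaks.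

I have one saddle point between these two structures. How high is it? What happens to that height when I change the kind of energy? What happens when I change the level of theory on the same geometries? What does a continuum solvent do to it? And where does the step end?

I need a convention before I can answer any of this: what follows is electronic energy at ωB97M-V/def2-TZVP on geometries from B3LYP-D3(BJ)/def2-SVP in the gas phase wherever nothing else is named, with each barrier counted from the reactant at its lowest located minimum. On that footing I write down a barrier in electronic energy above the reactant at its lowest located minimum at ωB97M-V/def2-TZVP//B3LYP-D3(BJ)/def2-SVP in the gas phase that comes to 24.3 kcal/mol.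

That is my starting point, and now I work through the kinds of energy one at a time. I add zero-point energy and have a barrier in electronic energy with zero-point energy above the reactant at its lowest located minimum at ωB97M-V/def2-TZVP//B3LYP-D3(BJ)/def2-SVP in the gas phase that comes to 23.7 kcal/mol.

Enthalpy is my next stop. The enthalpy of activation is the enthalpy of the transition state minus that of the reactant, which puts zero-point and thermal energy on top of the electronic difference. My entry here is a barrier in enthalpy above the reactant at its lowest located minimum at ωB97M-V/def2-TZVP//B3LYP-D3(BJ)/def2-SVP in the gas phase that comes to 23.1 kcal/mol. On the geometries' own functional, going from electronic energy to enthalpy at B3LYP-D3(BJ)/def2-SVP in the gas phase lowers the barrier, counted from the reactant at its lowest located minimum, by 1.2 kcal/mol.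

Next I note a barrier in free energy (harmonic, 1 atm) above the reactant at its lowest located minimum at ωB97M-V/def2-TZVP//B3LYP-D3(BJ)/def2-SVP in the gas phase that comes to 24.5 kcal/mol. I redo the low modes and have a barrier in free energy (low modes after Grimme, 1 atm) above the reactant at its lowest located minimum at ωB97M-V/def2-TZVP//B3LYP-D3(BJ)/def2-SVP in the gas phase that comes to 24.3 kcal/mol. Then I switch the standard state, harmonic modes back in place, and get a barrier in free energy (harmonic, 1 M) above the reactant at its lowest located minimum at ωB97M-V/def2-TZVP//B3LYP-D3(BJ)/def2-SVP in the gas phase that comes to 24.5 kcal/mol. With the low modes redone in that standard state, I arrive at a barrier in free energy (low modes after Grimme, 1 M) above the reactant at its lowest located minimum at ωB97M-V/def2-TZVP//B3LYP-D3(BJ)/def2-SVP in the gas phase that comes to 24.3 kcal/mol.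

That settles the kinds of energy. I go back to the bare electronic energy, keep the geometries and swap the method.

The barrier in electronic energy above the reactant at its lowest located minimum in the gas phase, always with the saddle point and the minima on both sides as optimised at B3LYP-D3(BJ)/def2-SVP, comes to 25.1 kcal/mol at B3LYP-D3(BJ)/def2-SVP, 22.2 kcal/mol at B3LYP-D3(BJ)/6-31G(d), 26.9 kcal/mol at M06-2X/6-311+G(d,p), 25.3 kcal/mol at PBE0-D3(BJ)/def2-SVP and 24.3 kcal/mol at ωB97M-V/def2-TZVP.

I take the shifts in turn. The calculation has this for the first one: set against B3LYP-D3(BJ)/def2-SVP, B3LYP-D3(BJ)/6-31G(d)//B3LYP-D3(BJ)/def2-SVP lowers the barrier, counted from the reactant at its lowest located minimum, by 2.9 kcal/mol, both in electronic energy in the gas phase. Then, set against B3LYP-D3(BJ)/def2-SVP, M06-2X/6-311+G(d,p)//B3LYP-D3(BJ)/def2-SVP raises the barrier, counted from the reactant at its lowest located minimum, by 1.8 kcal/mol, both in electronic energy in the gas phase. And for the third, set against B3LYP-D3(BJ)/def2-SVP, PBE0-D3(BJ)/def2-SVP//B3LYP-D3(BJ)/def2-SVP moves the barrier, counted from the reactant at its lowest located minimum, by 0.2 kcal/mol, which counts as about the same, both in electronic energy in the gas phase.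

The medium is the last thing to vary. I have two solvents, each with two continuum models, and I go through all four.

Going from the gas phase to a conductor-like polarizable continuum model of toluene at B3LYP-D3(BJ)/def2-SVP, in electronic energy, lowers the barrier, counted from the reactant at its lowest located minimum, by 1.1 kcal/mol.

Going from the gas phase to the SMD (solvation model based on density) continuum model of toluene at B3LYP-D3(BJ)/def2-SVP, in electronic energy, lowers the barrier, counted from the reactant at its lowest located minimum, by 1.7 kcal/mol.

Going from the gas phase to a conductor-like polarizable continuum model of acetonitrile at B3LYP-D3(BJ)/def2-SVP, in electronic energy, lowers the barrier, counted from the reactant at its lowest located minimum, by 2.2 kcal/mol.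

Going from the gas phase to the SMD (solvation model based on density) continuum model of acetonitrile at B3LYP-D3(BJ)/def2-SVP, in electronic energy, lowers the barrier, counted from the reactant at its lowest located minimum, by 3.1 kcal/mol.

That leaves the question of where the step leads.

I find a reaction energy of 1.4 kcal/mol in electronic energy between the minima at the two ends of the path at ωB97M-V/def2-TZVP//B3LYP-D3(BJ)/def2-SVP in the gas phase.

I also find a reaction energy of 6.8 kcal/mol in electronic energy between the minima at the two ends of the path at B3LYP-D3(BJ)/def2-SVP in the gas phase.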